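Reacting atoms as drawn: `FC(F)(F)[C:8]([CH:2]=[C:1]=[O:6])=[O:3].C[C:4]#[CH:9]>>C[c:4]1[c:1](=[O:6])[cH:2][c:8](C(F)(F)F)[o:3][cH:9]1`.

The step drawn here, read from left to right, is a [4+2] cycloaddition of an alpha-oxoketene with an alkyne to a 4H-pyran-4-one.

The trifluoromethyl group sits on C8, the carbonyl carbon whose oxygen is O3. One hydrogen sits on C2, between that carbonyl carbon and the ketene carbon C1, which carries O6. In the alkyne, the methyl group sits on C4, and C9 is the terminal carbon with its one hydrogen. The oxoketene brings a chain of four atoms to the ring, O3, C8, C2 and C1, and the alkyne brings two, C4 and C9. The product side is a single molecule, a six-membered ring of five carbons and one oxygen, with O6 outside the ring as the carbonyl oxygen on C1. Two bonds form. O3-C9 joins the carbonyl oxygen to the terminal alkyne carbon, and C1-C4 joins the ketene carbon to the alkyne carbon that bears the methyl group. No bond breaks outright; the rest of the change is in bond orders as drawn. O3-C8 drops to a single bond, and so does C2-C1. C8-C2 rises to a double bond. C4-C9 starts as a triple bond and ends as a double bond.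

The class is one in which two molecules become one; a single level serves throughout, B3LYP-D3(BJ)/def2-SVP in the gas phase, for geometries and harmonic frequencies too; both reaction energies are taken between the separate, relaxed molecules of the two sides, the reactant side's energy being taken off the product side's. The correction of this step is +5.8 kcal/mol: its reaction energy is -62.7 kcal/mol in electronic energy and -56.9 kcal/mol with zero-point energy. Every vibration keeps some energy even at absolute zero, its zero-point energy; two molecules end as one, so free motion has turned into further vibrations, and the product side holds more zero-point energy. Whatever the class, over 22,029 computed steps in which two molecules become one, the largest with 28 non-hydrogen atoms, the corrections centre on a median of +4.5 kcal/mol, with four in five between +3.4 kcal/mol and +5.6 kcal/mol; for a similar step of a class not counted here: add 4.5 kcal/mol to its electronic reaction energy; margin 1.1 kcal/mol. That count is mostly of cycloadditions, though, and a whole class of any kind can lie outside its margin. Narrowed to this class (277 counted steps) the median correction is +5.6 kcal/mol and four in five fall between +5.1 kcal/mol and +6.2 kcal/mol; this step's own correction lies inside that range. On a further step of the class the estimate of the reaction energy with zero-point energy is its electronic reaction energy plus 5.6 kcal/mol, give or take 0.6 kcal/mol, as far as that range reaches from the median; neither margin says how accurate a reaction energy is at this level: each measures the spread of the correction. For this step the count of molecules alone leads to -58.2 kcal/mol, the calculation to -56.9 kcal/mol: a gap of 1.3 kcal/mol, outside the count's margin of 1.1 kcal/mol. The class's rule, worked likewise: -62.7 kcal/mol plus 5.6 kcal/mol gives -57.1 kcal/mol, 0.2 kcal/mol from the computed -56.9 kcal/mol, inside the class's margin of 0.6 kcal/mol; of the two the class's rule lands nearer.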